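Reaction to work through: `C[C@@H:5]1[CH:3]=[C:7](C2OCCO2)[CH2:2][S:4]1(=O)=O>>C/[CH:5]=[CH:3]\[C:7](C1OCCO1)=[CH2:2].O=[S:4]=O`. Start with what sits where. The ring on the left is five-membered: S4, C5, C3, C7, C2, and back to S4. S4 is the sulfone sulfur and carries two oxygens. Its two carbon neighbours differ: C5 bears a methyl group and one hydrogen and is a stereocentre, while C2 is a plain methylene with two hydrogens. The ring double bond joins C3 and C7. C3 carries one hydrogen. C7 bears the dioxolane, a second five-membered ring with two oxygens, attached through the carbon between those oxygens. So the methyl group stands on an atom bound to sulfur, and the dioxolane stands on an atom next to C2, one bond away from the sulfur's neighbour.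

Now the right side. S4 leaves with its two oxygens as sulfur dioxide, `O=[S:4]=O`, and the carbons stay behind as the open-chain diene `[CH2:2]=[C:7](/[CH:3]=[CH:5]\C)C1OCCO1`. Reading across, C5-S4 breaks and C2-S4 breaks, in the same step. C5-C3 rises to a double bond. C7-C2 rises to a double bond. C3-C7 drops to a single bond. The five-membered ring with sulfur in it opens. In the diene the four carbons C5, C3, C7 and C2 stand in a row, with the methyl group on C5, the dioxolane on the inner carbon C7, and C2 as a methylene end. As drawn, the methyl group and C7 sit on the same side of the C5-C3 double bond, and C5 is a stereocentre no longer.

How high is the barrier to this ring opening?

Energies are electronic, at B3LYP-D3(BJ)/def2-SVP; the barrier is counted from the minimum at the reactant end of the path; each number in a solvent rests on single points at the gas-phase geometries and is set against the gas phase; 0.5 kcal/mol or less counts as about the same. For this loss of S4 the calculation finds a barrier of 20.7 kcal/mol in the gas phase. The reactant end of that path is the ring with C5-S4 and C2-S4 both intact. In the conductor-like model acetonitrile raises the barrier by 2.5 kcal/mol and toluene raises it by 1.4 kcal/mol. No bond of the dioxolane on C7 changes in this step. In SMD acetonitrile raises the barrier by 2.3 kcal/mol and toluene raises it by 1.2 kcal/mol. The methyl group stays bound to C5 in the product as drawn. For each solvent the two continuum models, the conductor-like one and SMD, give barriers within 0.5 kcal/mol of each other. The charges are IAO charges. The labelled atoms are, as drawn, the sulfur S4 and the ring carbons C5, C3, C7 and C2: at them C5-S4 and C2-S4 break, C5-C3 and C7-C2 each rise to a double bond, and C3-C7 drops to a single bond. Signs aside, the labelled atoms bear 0.68 e less charge at the transition state than at the reactant end of the path. Take 100 steps computed alike whose labelled atoms bear over 0.10 e less charge, signs aside, at the transition state: acetonitrile in the conductor-like model lowers the barrier in 31 of them, leaves it about the same in 38 and raises it in 31; this step is among the 31 with the higher barrier; in SMD acetonitrile raises this step's barrier. This step's gas-phase barrier is better taken from ωB97M-V/def2-TZVP, which on the same geometries gives 36.5 kcal/mol.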